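Two bonds have to be made to get across `C[C:6]#[N+:4][CH2-:2].CC(C)(C)[C:3]#[CH:9]>>CC(C)(C)[C:3]1=[CH:9][CH2:2][N:4]=[C:6]1C`: C6-C3 and C2-C9. No bond is drawn as breaking outright. C3-C9 and N4-C6 are each triple on the left and double on the right. As drawn, C2 is the carbon with the negative charge, and C6 is the carbon on the positive nitrogen N4, carrying a methyl group. C3 is the alkyne carbon that holds the tert-butyl group, and C9 is the alkyne end with a hydrogen on it. The drawn product holds a five-membered ring with one nitrogen in it.

The step drawn here, read from left to right, is a 1,3-dipolar cycloaddition of a nitrile ylide to an alkyne.

Anyone planning a reaction asks next how high the pass is. Is the height of that pass one number or several? Which energy is meant, and counted from where? What happens to the figure when the method is swapped on the same structures, and what happens when a solvent is brought in?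

Start by fixing the terms: unless something else is named, an energy here is an electronic energy at ωB97M-V/def2-TZVP on geometries from B3LYP-D3(BJ)/def2-SVP in the gas phase and a barrier is counted from the separated molecules. On those terms the calculation finds a barrier that comes to 8.5 kcal/mol in electronic energy above the separated molecules at ωB97M-V/def2-TZVP//B3LYP-D3(BJ)/def2-SVP in the gas phase.

Now keep the atoms where they are and swap only the method, the way one reruns a sample on a second instrument. Level after level on the same structures (the saddle point and the minima on both sides, from B3LYP-D3(BJ)/def2-SVP), the barrier in electronic energy above the separated molecules in the gas phase reads 6.3 kcal/mol at B3LYP-D3(BJ)/def2-SVP, 8.0 kcal/mol at B3LYP-D3(BJ)/def2-TZVP, 8.1 kcal/mol at M06-2X/6-311+G(d,p), 5.3 kcal/mol at PBE0-D3(BJ)/def2-SVP and 8.5 kcal/mol at ωB97M-V/def2-TZVP.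

The first method in that row also produced the geometries, and it serves as the yardstick here. Against it, from B3LYP-D3(BJ)/def2-SVP to B3LYP-D3(BJ)/def2-TZVP//B3LYP-D3(BJ)/def2-SVP the barrier, counted from the separated molecules, rises by 1.7 kcal/mol; both barriers are in electronic energy in the gas phase. On the same yardstick, from B3LYP-D3(BJ)/def2-SVP to M06-2X/6-311+G(d,p)//B3LYP-D3(BJ)/def2-SVP the barrier, counted from the separated molecules, rises by 1.8 kcal/mol; both barriers are in electronic energy in the gas phase.

Last comes the solvent. The starting figure for this comparison is a barrier that comes to 6.3 kcal/mol in electronic energy above the separated molecules at B3LYP-D3(BJ)/def2-SVP in the gas phase. Take the first solvent: going from the gas phase to a conductor-like polarizable continuum model of acetonitrile at B3LYP-D3(BJ)/def2-SVP, in electronic energy, raises the barrier, counted from the separated molecules, by 1.7 kcal/mol. With its other model, going from the gas phase to the SMD (solvation model based on density) continuum model of acetonitrile at B3LYP-D3(BJ)/def2-SVP, in electronic energy, raises the barrier, counted from the separated molecules, by 1.7 kcal/mol. Turning to the second solvent, going from the gas phase to a conductor-like polarizable continuum model of toluene at B3LYP-D3(BJ)/def2-SVP, in electronic energy, moves the barrier, counted from the separated molecules, by 1.0 kcal/mol: the two values count as about the same. With its other model, going from the gas phase to the SMD (solvation model based on density) continuum model of toluene at B3LYP-D3(BJ)/def2-SVP, in electronic energy, raises the barrier, counted from the separated molecules, by 1.5 kcal/mol.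

That covers the pass itself. Where does the step lead once it is over?

The path closes with a -85.3 kcal/mol reaction energy in electronic energy between the minima at the two ends of the path at B3LYP-D3(BJ)/def2-SVP in the gas phase. The step has a -89.9 kcal/mol reaction energy in electronic energy between the minima at the two ends of the path at ωB97M-V/def2-TZVP//B3LYP-D3(BJ)/def2-SVP in the gas phase.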